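Notes to self on the ring-forming step between `Cl[C:6]#[N+:4][O-:1]` and `CC(C)/[CH:7]=[CH:8]/[N+](=O)[O-]`, giving `CC(C)[C@@H:7]1[C:6](Cl)=[N:4][O:1][C@H:8]1[N+](=O)[O-]`.

What sits where, read straight off the drawings. In the three-atom partner, C6 carries a chlorine and is triply bonded to N4; N4 has the formal positive charge and O1 the formal negative one. In the alkene, C7 carries the isopropyl group and a hydrogen, C8 carries the nitro group and a hydrogen, and the two substituents stand on opposite sides of the double bond. In the product the chlorine is still on C6, the isopropyl group still on C7 and the nitro group still on C8, which is now also attached to O1.

Bond bookkeeping. C6-C7 forms and O1-C8 forms, which makes two new bonds. C6-N4 drops to a double bond as drawn, and C7-C8 drops to a single bond. The product ring runs O1, N4, C6, C7, C8, so it has five members. Both C7 and C8 end up as stereocentres.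

Questions to carry along the path. How many stages does the path have? Where on it does the transition state lie, and how high is it? Do the two new bonds change together or one after the other? And where do the atoms stand near the product end?

Conventions, so I do not mix things up later: the bond orders are of Wiberg's kind, in the IAO basis. For the energies, barriers are counted from the complex of the two partners; unless something else is named they are given in electronic energy, in the gas phase, at B3LYP-D3(BJ)/def2-SVP.

On the overall form of the path, the path has a single stage. The reacting atoms form a ring of five atoms at the saddle point, so the things to look at there are the two gaps that close this ring, one at the carbon end and one at the oxygen end of the three-atom partner. As for its position, the transition state lies at 28% of the stretch of the path in which the bonds change. Looking at the two gaps at that place: 28% into the stretch of the path in which the bonds change, the electronic energy at B3LYP-D3(BJ)/def2-SVP in the gas phase stands at 10.7 kcal/mol above the complex of the two partners; C6-C7 is 2.20 Å long (bond order 0.28), O1-C8 is 2.40 Å long (0.18).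

The height of the climb comes out as a barrier of 10.7 kcal/mol in electronic energy above the complex of the two partners at B3LYP-D3(BJ)/def2-SVP in the gas phase. On the same geometry, the second method yields a barrier of 14.5 kcal/mol in electronic energy above the complex of the two partners at ωB97M-V/def2-TZVP//B3LYP-D3(BJ)/def2-SVP in the gas phase.

Next, the timing question. To answer it I need a marker for each new bond along the whole stretch, and the midpoint of each bond's own change serves for that. For the carbon-carbon bond, C6-C7 reaches half of its change at 42% of the stretch of the path in which the bonds change. For the carbon-oxygen bond, O1-C8 reaches half of its change at 58% of that stretch. The computed verdict on the sequence is that along the path O1-C8 lags behind C6-C7.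

Finally the product end. What to check there is whether both ring-closing contacts have reached ordinary bonding distances, and where the energy stands relative to the starting complex. Close to the end of the stretch the calculation has this: 96% into the stretch of the path in which the bonds change, the electronic energy at B3LYP-D3(BJ)/def2-SVP in the gas phase stands at 36.0 kcal/mol below the complex of the two partners; C6-C7 is 1.55 Å long (bond order 0.96), O1-C8 is 1.57 Å long (0.88).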